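The bonds to make and break in `N#Cc1cccc(-c2cc[c:5](-[c:7]3[n:3][o:4][c:8](=O)[o:2]3)cn2)c1>>N#Cc1cccc(-c2cc[c:5]([N:3]=[C:7]=[O:2])cn2)c1.O=[C:8]=[O:4]` are these: C5-N3 forms, while C5-C7, N3-O4 and C8-O2 break. Read it the way any scheme is read, ring by ring. One end of the molecule is a six-membered all-carbon ring with a cyano group, joined to a six-membered ring that holds one nitrogen, at the carbon next to that ring nitrogen. The cyano group and the all-carbon ring stay unchanged in the reaction as drawn, so I leave them aside. The working end is at C5, a carbon of the nitrogen-bearing ring with one ring carbon between it and the ring nitrogen. C5 carries C7, and C7 belongs to a five-membered ring: from C7 go to N3, on to O4, on to C8, on to O2 and back to C7. C8 also bears a carbonyl oxygen outside the ring.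

Now do the bookkeeping, atom by atom. C8 has to come away with O4 and its carbonyl oxygen, and that fragment is the carbon dioxide `O=[C:8]=[O:4]`. For that to happen, N3-O4 breaks, C8-O2 breaks, and O4-C8 rises to a double bond. That opens the five-membered ring at two places and leaves C7 holding N3 and O2 as well as C5. C7-O2 rises to a double bond. Then C5 changes partner: C5-C7 breaks and C5-N3 forms, so the ring of C5 ends up on N3, the next-door neighbour of the carbon that held it. N3, C7 and O2 make up the isocyanate group of `N#Cc1cccc(-c2ccc(N=C=O)cn2)c1`, and both rings of that product are intact. All of this is drawn as one step, with one saddle point between the ring compound `N#Cc1cccc(-c2ccc(-c3noc(=O)o3)cn2)c1` and the two products. What does it take to get over that saddle point?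

No structure was relaxed in a solvent: each number there rests on single points at the gas-phase geometries and is set against the gas phase; energies are electronic, at B3LYP-D3(BJ)/def2-SVP, the barrier counted from the minimum at the reactant end of the path; 0.5 kcal/mol or less counts as about the same. The calculation gives this step a barrier of 41.8 kcal/mol in the gas phase. In acetonitrile the conductor-like model lowers the barrier by 0.1 kcal/mol and SMD lowers it by 0.2 kcal/mol: both count as about the same as in the gas phase. In toluene the conductor-like model leaves the barrier unchanged to the tenth of a kcal/mol and SMD leaves it unchanged to the tenth of a kcal/mol: both count as about the same as in the gas phase. In the conductor-like model the barrier comes out about the same in acetonitrile and in toluene: 0.1 kcal/mol apart. Charges are IAO charges. The labelled atoms are C5 in the nitrogen-bearing six-membered ring and C7, N3, O4, C8 and O2 of the five-membered ring as drawn, and the bonds that change at them are C5-N3, C5-C7, N3-O4, C8-O2, C7-O2 and O4-C8. The labelled atoms bear 0.35 e more charge, whatever its sign, at the transition state than at the reactant end of the path. In every 100 steps computed alike whose labelled atoms bear over 0.10 e more charge, signs aside, at the transition state, acetonitrile in the conductor-like model lowers the barrier in 62, raises it in 17 and leaves it about the same in 21: this step belongs to the 21 with about the same barrier; in SMD acetonitrile leaves this step's barrier about the same.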